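Student: How much does the barrier of this step change when I change the level of theory?

Tutor: Begin with the groups on and next to the reacting atoms, as the drawing has them: `CO/[C:1](=[N:9]\C)[N-:2][N+:3]#[C:5]C1CCCC1>>CO[c:1]1[n:9](C)[c:5](C2CCCC2)[n:3][n:2]1`. C1 carries the methoxy group and is double-bonded to N9, and N9 carries the methyl group. C1 also holds N2, which bears the formal negative charge. N2 is joined to N3, which bears the formal positive charge, and N3 is triple-bonded to C5. C5 carries the cyclopentyl group. Read along the chain and you pass N9, C1, N2, N3 and C5, so the two atoms at its ends are N9 and C5. The bond C5-N9 forms in this step. The product, `COc1nnc(C2CCCC2)n1C`, is drawn with a five-membered ring and with no formal charges, and the methoxy, methyl and cyclopentyl groups sit on the atoms that held them in the reactant. The step drawn here, read from left to right, is a ring closure of an N-imidoyl nitrile imine to a 4H-1,2,4-triazole.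

The saddle point and the minima on both sides were optimised at B3LYP-D3(BJ)/def2-SVP. Every other level here is a single point on those geometries. Three questions stay open. How far does each other level shift the barrier? How high is the barrier at each level? And what reaction energy goes with each? Take the shifts first, and the barriers themselves once those are in hand. For all of this, unless something else is named, an energy here is an electronic energy at B3LYP-D3(BJ)/def2-SVP in the gas phase and a barrier is counted from the reactant at its lowest located minimum.

Start with the first of the single points: from B3LYP-D3(BJ)/def2-SVP to B3LYP/6-31G(d)//B3LYP-D3(BJ)/def2-SVP the barrier, counted from the reactant at its lowest located minimum, moves by 0.2 kcal/mol: the two values count as about the same; both barriers are in electronic energy in the gas phase. Then comes the dispersion term: at B3LYP-D3(BJ)/def2-SVP, in electronic energy, the D3(BJ) dispersion term lowers the barrier, counted from the reactant at its lowest located minimum, by 1.2 kcal/mol. Now the two remaining levels, one after the other. Taking the first of them, from B3LYP-D3(BJ)/def2-SVP to PBE0-D3(BJ)/def2-TZVP//B3LYP-D3(BJ)/def2-SVP the barrier, counted from the reactant at its lowest located minimum, moves by 0.6 kcal/mol: the two values count as about the same; both barriers are in electronic energy in the gas phase. Taking the second, from B3LYP-D3(BJ)/def2-SVP to ωB97X-D/6-311+G(d,p)//B3LYP-D3(BJ)/def2-SVP the barrier, counted from the reactant at its lowest located minimum, falls by 1.3 kcal/mol; both barriers are in electronic energy in the gas phase.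

Now for the barriers themselves, each with the name of its level. Keeping the structures of the saddle point and of the minima on both sides as B3LYP-D3(BJ)/def2-SVP gave them, the barrier in electronic energy above the reactant at its lowest located minimum in the gas phase is 6.0 kcal/mol at B3LYP-D3(BJ)/def2-SVP, 6.2 kcal/mol at B3LYP/6-31G(d), 7.2 kcal/mol at B3LYP/def2-SVP, 5.4 kcal/mol at PBE0-D3(BJ)/def2-TZVP and 4.7 kcal/mol at ωB97X-D/6-311+G(d,p).

The reaction energies come in the same order of levels. The step has a -50.1 kcal/mol reaction energy in electronic energy between the reactant and the product, each at its lowest located minimum at B3LYP-D3(BJ)/def2-SVP in the gas phase. The first two single points give a -50.5 kcal/mol reaction energy in electronic energy between the reactant and the product, each at its lowest located minimum at B3LYP/6-31G(d)//B3LYP-D3(BJ)/def2-SVP in the gas phase and a -49.1 kcal/mol reaction energy in electronic energy between the reactant and the product, each at its lowest located minimum at B3LYP/def2-SVP//B3LYP-D3(BJ)/def2-SVP in the gas phase. The remaining two give a -55.0 kcal/mol reaction energy in electronic energy between the reactant and the product, each at its lowest located minimum at PBE0-D3(BJ)/def2-TZVP//B3LYP-D3(BJ)/def2-SVP in the gas phase and a -56.7 kcal/mol reaction energy in electronic energy between the reactant and the product, each at its lowest located minimum at ωB97X-D/6-311+G(d,p)//B3LYP-D3(BJ)/def2-SVP in the gas phase.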